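In `c1(-c2cc3c(nc(s3)NC(C)=O)cc2)nnc(c([c:3]1)N(C[CH:9]=[CH2:8])C(OC1CCCCC1)=O)C>>C1(OC(=O)N2C[C@H:9]([CH2:8])[c:3]3c2c(nnc3-c2cc3c(cc2)nc(NC(=O)C)s3)C)CCCCC1`, C3 is the ring carbon of the pyridazine that carries the unpaired electron. One ring neighbour of C3 bears the benzothiazole group with its acetylamino substituent; the other bears a nitrogen atom, and a methyl group sits on the next ring carbon beyond it. That nitrogen holds two further groups: the carbonyl of a cyclohexyl carbamate and an allyl group. C9 is the inner alkene carbon of the allyl group, one methylene group away from the nitrogen, and C8 is its terminal methylene carbon. In the product, C9 is bonded to C3 and the unpaired electron sits on C8. C9-C3 forms in this step, and C8-C9 falls to a single bond. As drawn, the step is a five-membered ring closure by an aryl radical on an allyl group. How close do C3 and C9 come at the saddle point, and how much has the alkene bond stretched there? The alkene bond appears as C8-C9 at 1.32 Å at the reactant end of the path. Between the two reacting carbons the computation finds C9-C3 measuring 2.25 Å in the transition structure, with C8-C9 of length 1.35 Å at the transition state beside it. The new ring bond and the former alkene bond appear as C9-C3 at 1.52 Å at the product end of the path and C8-C9 at 1.48 Å at the end of the path. How high is the barrier to this ring closure, and where does the step end in energy? For the energies, the measure is gas-phase electronic energy, from the minimum at the start of the path. The energies and coordinates rest on a neural network potential named OrbMol v2. The ring closure has a barrier of 3.5 kcal/mol. The step comes out with a -29.9 kcal/mol reaction energy, between the two end minima. The barrier belongs to a single starting conformer. The potential imitates ωB97M-V in def2-TZVPD.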